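Two bonds have to be made in `C/[N:8]=[N+:2](\C)[N-:3]C(=O)C(F)(F)F.N#CC[CH:1]=[CH2:9]>>C[N:8]1[N:2](C)[N:3](C(=O)C(F)(F)F)[C@H:1](CC#N)[CH2:9]1`: N8-C9 and N3-C1. Each joins one terminus of a nitrogen chain to one terminus of an alkene. Nothing breaks outright; the new bonds are paid for by the two double bonds of the reactants. N8-N2 drops to a single bond, and C9-C1 drops to a single bond.

In `C/[N:8]=[N+:2](\C)[N-:3]C(=O)C(F)(F)F` the three nitrogens form an open chain, with N2 in the centre between N8 and N3. N2 carries the formal positive charge and a methyl group, N3 carries the formal negative charge and the trifluoroacetyl group, and N8 carries another methyl group. The other reactant, `[CH2:9]=[CH:1]CC#N`, has a terminal double bond: C9 is the unsubstituted methylene terminus, and C1 bears the cyanomethyl group, whose cyano group stays untouched as drawn.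

N8 meets C9 and N3 meets C1, so the methylene terminus goes to the methylated nitrogen and the substituted alkene carbon goes to the acylated one. The atoms N8, N2, N3, C1 and C9 thereby close the five-membered ring of `C[N:8]1[CH2:9][C@@H:1](CC#N)[N:3](C(=O)C(F)(F)F)[N:2]1C`. Three nitrogens stand in a row in this ring, and each of them is neutral as drawn, with three single bonds. C1 carries the one drawn stereocentre, with hydrogen, the cyanomethyl group, N3 and C9 as its four substituents, and C9 becomes a ring methylene. N8-C9 and N3-C1 form in the same step, through a transition state of exo shape. What barrier does this step have?

Energies are electronic, at B3LYP-D3(BJ)/def2-SVP; the barrier is counted from the complex of the two partners; each number in a solvent rests on single points at the gas-phase geometries and is set against the gas phase; 0.5 kcal/mol or less counts as about the same. For the step as drawn, the calculation gives a barrier of 12.8 kcal/mol in the gas phase. In the conductor-like model acetonitrile raises the barrier by 3.3 kcal/mol and toluene raises it by 1.7 kcal/mol. In SMD acetonitrile raises the barrier by 3.0 kcal/mol and toluene raises it by 1.1 kcal/mol. The two continuum models part most for toluene: SMD gives a barrier 0.6 kcal/mol lower than the conductor-like model. By charge is meant the IAO charge. The labelled atoms are N8, N2 and N3 of the nitrogen chain and C1 and C9 of the alkene, the atoms at which N8-C9 and N3-C1 form and N8-N2 and C9-C1 drop to single bonds. At the transition state the labelled atoms bear 0.31 e less charge, signs aside, than at the reactant end of the path. In every 100 steps computed alike whose labelled atoms bear over 0.10 e less charge, signs aside, at the transition state, acetonitrile in the conductor-like model lowers the barrier in 31, raises it in 34 and leaves it about the same in 35: this step belongs to the 34 with the higher barrier; in SMD acetonitrile raises this step's barrier.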